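The case under discussion is drawn as `C[S@:5](=O)[O:4][CH2:8][C:3](C1OCCO1)=[CH2:2]>>C[S@@:5](=O)([CH2:2][C:3](C1OCCO1)=[CH2:8])=[O:4]`. The step drawn here, read from left to right, is a [2,3] rearrangement of an allyl sulfinate to an allyl sulfone. In the reactant `[CH2:2]=[C:3]([CH2:8][O:4][S@:5](C)=O)C1OCCO1`, S5 carries a methyl group, a doubly bonded oxygen and O4, and O4 joins the sulfur to the methylene carbon C8. C8 is bonded to C3, which bears no hydrogen: its three partners are C8, the terminal methylene carbon C2, held by a double bond, and a five-membered cyclic acetal, attached through the ring carbon that stands between the two ring oxygens. In the product `[CH2:8]=[C:3]([CH2:2][S:5](C)(=O)=[O:4])C1OCCO1`, S5 carries the methyl group, two doubly bonded oxygens and C2. Between these two structures, C2-S5 forms and C8-O4 breaks. C3-C8 rises to a double bond, C2-C3 drops to a single bond, and O4-S5 rises to a double bond. At the saddle point, the reacting atoms C2, C3, C8, O4 and S5 form a ring of five atoms. As its zero a barrier has the reactant at its lowest located minimum; the structures are the gas-phase ones throughout, and a solvent model is laid on them in single-point calculations; every barrier here is an electronic energy at B3LYP-D3(BJ)/def2-SVP. The barrier of this step is 34.4 kcal/mol in the gas phase, 31.3 kcal/mol in a conductor-like polarizable continuum model of acetonitrile, and the shift is -3.1 kcal/mol. In the class as counted, 96 steps, a median shift of -3.2 kcal/mol is found, and a span of -4.4 kcal/mol to -2.5 kcal/mol for eight of ten; this step, itself counted, lies within that span. If a further step of this class is in question, the barrier in the conductor-like model of acetonitrile is estimated as the one in the gas phase less 3.2 kcal/mol, in most cases within 1.2 kcal/mol, the span's greatest distance from the median; the margin tells how well the one medium's barrier can stand in for the other's, nothing on the continuum model's accuracy. With this step's own numbers the rule reads 34.4 kcal/mol less 3.2 kcal/mol, or 31.2 kcal/mol, and the calculation in the conductor-like model of acetonitrile has 31.3 kcal/mol, and that leaves 0.1 kcal/mol, inside the margin; with nothing taken off the gap would be 3.1 kcal/mol.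

How often such an estimate holds was counted on some computed cases of the class; for further cases it may hold less often.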